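Begin with the drawn structure: `O=C(Cn1c(=O)[c:5]([NH:7][C:1]([CH3:6])=[O:4])[cH:2]cc1)NC1CCCCC1`. Start at the cyclohexyl ring. One of its carbons carries an amide nitrogen, and the carbonyl carbon of that amide leads through a methylene group to the ring nitrogen of a pyridone. Beside this ring nitrogen stands the ring carbonyl, and beside that carbonyl stands C5, which also has C2 as a ring neighbour. C5 carries N7, and N7 carries H7 and the acetyl group, whose carbonyl carbon C1 holds O4 and the methyl carbon C6. The moving part is C1-N7. No bond forms or breaks: this is a rotation around the bond from carbon to nitrogen in an N-aryl amide. The calculation follows this bond from the first minimum across a saddle point to the second minimum. The source of both energies and geometries is OrbMol v2 (a neural network potential).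

The forecaster was given the drawing, the type of step and a note on the start, and no number. It took the start for the usual amide arrangement, with C5 on the side of O4 and H7 opposite, H7 reaching toward the ring carbonyl oxygen in a weak contact while the hydrogen on C2 touched O4, and it judged this form a deep minimum. Turning the bond, it reasoned, would break the overlap of the N7 lone pair with the carbonyl, and that was the main cost. The ring weakened the barrier relative to a simple alkyl amide by sharing the lone pair, although an electron-rich pyridone shared less than a strongly withdrawing ring, and both contacts gave the start extra stability. At the transition state it pictured N7 pyramidalized, with the lone pair roughly in the carbonyl plane and H7 still near the ring oxygen, keeping part of the contact and limiting the penalty. It gave the remote cyclohexyl amide arm almost no part. From these reasons it drew a figure for the barrier, and it looked for C1-N7 to stretch toward a single-bond value.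

Now take the calculation, beginning with the geometry. At the start C5 stands on the side of O4, and at the end H7 does. The torsion O4-C1-N7-H7 is about -165° at the start, 58° at the transition state and about -5° at the end. The dihedral angle O4-C1-N7-C5 passes from about -20° at the start to -69° at the saddle and to about -165° at the end. At the transition state C5 and H7 straddle the carbonyl plane and lean toward O4. At the start C1-N7 is 1.38 Å, at the transition state 1.47 Å, at the end 1.38 Å. On the axis at the saddle point the forecaster gave 1.44 Å, which is 0.03 Å too short. At the start the angle sum at N7 is 351°, at the saddle point about 340°, at the end 358°. C1-O4 measures 1.20 Å at the transition state, against 1.21 Å at the start and 1.21 Å at the end. At the saddle point C1-C6 reads 1.50 Å; it is 1.51 Å at the start and 1.51 Å at the end. N7-C5 turns as well on the way; the twist about N7-C5 (zero when flat) goes from about 65° at the start to about 35° in the transition state and to about 50° at the end.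

The energies complete the answer. Counting starts at the first minimum, with gas-phase electronic energy. The end minus the start comes to 0.2 kcal/mol, and the two count as level. What does the crossing cost? The computation returns a 10.8 kcal/mol barrier. The barrier belongs to a single starting conformer. On the barrier the forecaster offered 17.0 kcal/mol, which is 6.2 kcal/mol too high. OrbMol v2 was fitted to ωB97M-V with def2-TZVPD. The route treated here runs through the saddle point described above. Only one of the two paths over the top was calculated.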